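At the reactant end of the path stands an open chain, `[CH2:1]=[C:8](C)[C:7](=[N+:9]=[N-:4])C(=O)C(F)(F)F`. C7 carries the diazo unit, made up of N9 and N4, and the trifluoroacetyl group; C8, joined to C7, carries a methyl group and the methylene carbon C1. Read along the chain, the atoms run C1, C8, C7, N9, N4, so the two ends are C1 and N4. The diazo unit bears formal charges, plus on N9 and minus on N4, and the drawn product bears none. The reaction is drawn as `C[C:8](=[CH2:1])[C:7](C(=O)C(F)(F)F)=[N+:9]=[N-:4]>>C[C:8]1=[C:7](C(=O)C(F)(F)F)[N:9]=[N:4][CH2:1]1`. The step drawn here, read from left to right, is a 1,5-electrocyclisation of a vinyldiazo compound to a 3H-pyrazole. The drawn product, `C[C:8]1=[C:7](C(=O)C(F)(F)F)[N:9]=[N:4][CH2:1]1`, holds a five-membered ring. The bond that closes this ring joins the two ends of the chain: C1-N4 forms. In the drawn product N4 is bonded to C1 and N9, and C7 to N9 and C8. Within the same step, C8-C7 rises to a double bond, and C1-C8 and C7-N9 each drop to a single bond. The trifluoroacetyl group on C7 and the methyl group on C8 are drawn alike on both sides. The structures alone leave the height and the position of the transition state open.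

Two conventions come in here. Throughout, the level is B3LYP-D3(BJ)/def2-SVP in the gas phase and the energies are given in electronic energy, unless something else is named; a barrier is counted from the minimum at the reactant end of the path. For the bonds, the bond orders are of Wiberg's kind, in the IAO basis.

The bond to look at along the path is C1-N4, and at 4% of the stretch of the path in which the bonds change the electronic energy at B3LYP-D3(BJ)/def2-SVP in the gas phase is 14.1 kcal/mol above the minimum at the reactant end of the path, with C1-N4 at 2.55 Å (bond order 0.11). Where does the transition state lie? The transition state comes at 46% of the stretch of the path in which the bonds change. What do C1 and N4 show at that point? At 46% of the stretch of the path in which the bonds change the electronic energy at B3LYP-D3(BJ)/def2-SVP in the gas phase is 25.0 kcal/mol above the minimum at the reactant end of the path, with C1-N4 at 2.14 Å (bond order 0.46). How far has the bond change come there? Judged by how far the bond change has come at the transition state, 42% (under 40% early, over 60% late), the transition state is central; the per cent of the stretch says where it lies on the way, which is another measure. How high does the transition state stand? The calculation finds a 25.0 kcal/mol barrier in electronic energy above the minimum at the reactant end of the path at B3LYP-D3(BJ)/def2-SVP in the gas phase. Beside it stands a 26.5 kcal/mol barrier in electronic energy above the minimum at the reactant end of the path at ωB97M-V/def2-TZVP//B3LYP-D3(BJ)/def2-SVP in the gas phase. Where along the stretch does C1-N4 pass the midpoint of its change? C1-N4 reaches half of its change at 52% of the stretch of the path in which the bonds change. The path has a single stage.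

Staying with C1-N4, at 98% of the stretch of the path in which the bonds change the electronic energy at B3LYP-D3(BJ)/def2-SVP in the gas phase is 1.7 kcal/mol above the minimum at the reactant end of the path, with C1-N4 at 1.58 Å (bond order 0.96). The point at 98% of that stretch is not the path's end: its energy stands 5.6 kcal/mol above the minimum at the product end of the path. The step has a reaction energy of -3.9 kcal/mol in electronic energy between the minima at the two ends of the path at B3LYP-D3(BJ)/def2-SVP in the gas phase.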